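`C[SiH:1](C)[CH2:3]/[CH:2]=[CH:8]/c1ccccn1`

One bond has to be made and one has to be broken: Si1-C8 forms and Si1-C3 breaks, and in the same step C3-C2 rises to a double bond while C2-C8 drops to a single bond. Written out with its labels, the whole change is `C[SiH:1](C)[CH2:3]/[CH:2]=[CH:8]/c1ccccn1>>C[SiH:1](C)[C@@H:8](c1ccccn1)[CH:2]=[CH2:3]`.

The starting material is `C[SiH:1](C)[CH2:3]/[CH:2]=[CH:8]/c1ccccn1`. Its silicon atom, Si1, carries two methyl groups and one hydrogen. Si1 is attached to C3, a methylene carbon. C3 is attached to C2, and C2 is the near end of a carbon-carbon double bond whose far end is C8. C2 and C8 carry one hydrogen each. C8 also carries a pyridine ring, attached through the ring carbon next to the nitrogen. The double bond is drawn trans: C3 and the pyridine ring stand on opposite sides of it. The pyridine ring has six ring atoms, five of them carbon and one nitrogen.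

The product is `[CH2:3]=[CH:2][C@H:8](c1ccccn1)[SiH:1](C)C`. The two methyl groups and the hydrogen on silicon stay on silicon and travel with it from one end of the three-carbon chain to the other. The pyridine ring stays on C8, and so does the hydrogen there. C8 is now a saturated carbon with four different groups on it: the hydrogen, the pyridine ring, the dimethylsilyl group and a vinyl group. That vinyl group is made of C2 and C3, with C3 as its terminal methylene end. The product is drawn as one mirror-image form, and the drawn starting material has no stereocentre. Nothing is added or lost, so the product is an isomer of the starting material.

33 reactions that we have computed ourselves make up a card of this reaction's class: each, as drawn, a 1,3-silyl shift of an allylsilane, each with a path that joins its two ends; all of them start from an (E)- or (Z)-3-substituted allylsilane with three hydrogens on silicon, an (E)-3-substituted allyldimethylsilane, or an (E)-crotylsilane with two hydrogens and an aryl or tert-butyl group on silicon; the same holds of this reaction, which is not one of them. Energies are electronic energies at ωB97M-V/def2-TZVP//B3LYP-D3(BJ)/def2-SVP in the gas phase; a barrier counts from the minimum at the reactant end of the path. The card's barriers have a median of 47.1 kcal/mol, which is the card's estimate for this reaction; eight of ten lie between 45.4 kcal/mol and 49.9 kcal/mol. How far such an estimate carries, the members show: left out in turn and given the median of the others, they are missed by 1.8 kcal/mol on the mean; for 76% of them the estimate lies within two kcal/mol. This reaction's barrier from the calculation itself is 44.8 kcal/mol. That lies under the lower end of the span of the card's middle eight tenths. At 2.3 kcal/mol too high, the estimate's miss is about as large as the card's mean error of 1.8 kcal/mol. At the saddle point, Si1-C8 measures 2.29 Å to 2.40 Å in eight of ten of the card's reactions; the estimate, their median, is 2.36 Å, the calculated length 2.43 Å, 0.07 Å apart; Si1-C3 measures 2.33 Å to 2.49 Å in eight of ten of the card's reactions; the estimate, their median, is 2.37 Å, the calculated length 2.45 Å, 0.08 Å apart. By how far its bonds have changed, this is a central transition state.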